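The forecaster thought first of a formyl group handed from one nitrogen to the other across a methylene carbon. The drawn reaction is `C[NH:5][CH2:8][NH:3][CH:1]=O>>[NH:3]=[CH2:8].C[NH:5][CH:1]=O`. In the reactant `C[NH:5][CH2:8][NH:3][CH:1]=O`, C8 is bonded to both N5 and N3, N5 also bears a methyl group, and N3 bears the formyl carbon C1. On the product side stand two molecules, `[NH:3]=[CH2:8]` and `C[NH:5][CH:1]=O`. Between these pictures N5-C1 forms, N3-C1 breaks and C8-N5 breaks. The four atoms N5, C8, N3 and C1 make up a ring of four at the saddle point.

The forecaster reasoned that a ring this small would give the lone pair on N5 poor overlap with the carbonyl group, so that the barrier should be high. It reasoned that N3 should be a reluctant leaving group, since its lone pair was thought to be shared with the carbonyl group. The forecaster therefore expected the bond from N3 to the formyl carbon to be stretched at the saddle point but still partly held. The bond from the methylene carbon to N5 was expected to have the greater job to do and to be the longer of the two breaking bonds. The forecaster argued that two bonds break while only one single bond forms, and it expected on those grounds a transition state near the middle, neither reactant-like nor product-like.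

Now the geometry of the saddle point. The calculation gives N5-C1 at 1.58 Å and N3-C1 at 2.03 Å and C8-N5 at 1.79 Å at the transition state. Of the two breaking bonds, N3-C1 at the transition state, 2.03 Å, is longer than C8-N5, 1.79 Å. For the electronic side of the same picture, charges are IAO charges and bond orders are Wiberg bond orders in the IAO basis, at B3LYP-D3(BJ)/def2-SVP on the data set's geometries. The calculation gives an N5-C1 bond order of 0.78 at the transition state and a C8-N3 bond order of 1.37. For the two breaking bonds, the bond order of C8-N5 at the transition state, 0.56, is larger than that of N3-C1, 0.36. On how far each bond has come: N5-C1 stands at 62% of its change in bond order at the transition state, N3-C1 stands at 71% of its change in bond order, and C8-N5 stands at 46% of its change in bond order. As a single figure for the ring, on average the three forming and breaking bonds stand at 60% of their change in bond order. The charges found at the two nitrogens are N3 with a charge of -0.57 e and N5 with a charge of -0.26 e.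

The next question is how high the saddle point stands. On the convention: what follows is electronic energy at B3LYP-D3/TZVP in the gas phase wherever nothing else is named, with each barrier counted from the reactant as the data set optimised it on its own. The energies are the RGD1 data set's own, at B3LYP-D3/TZVP; the set assigned the saddle point to this reaction with a trained classifier and reports no path followed from it at a DFT level; bond orders and charges are ours, at B3LYP-D3(BJ)/def2-SVP on the data set's geometries. The calculation gives a barrier of 65.3 kcal/mol in electronic energy at B3LYP-D3/TZVP in the gas phase (above the reactant as the data set optimised it on its own). For the balance of the two sides it gives a reaction energy of 18.3 kcal/mol in electronic energy at B3LYP-D3/TZVP in the gas phase (between the molecules of the two sides, each as the data set optimised it on its own). For the back reaction, imine plus formamide, it gives a reverse barrier of 47.0 kcal/mol in electronic energy at B3LYP-D3/TZVP in the gas phase (above the separate products, each as the data set optimised it on its own).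

That leaves the guesses, taken one at a time. On the height: the blind forecast of 42.0 kcal/mol for the barrier in electronic energy at B3LYP-D3/TZVP in the gas phase (above the reactant as the data set optimised it on its own) came out 23.3 kcal/mol too low. On the bond from N3 to the formyl carbon: the blind forecast of 1.75 Å for N3-C1 at the transition state came out 0.28 Å too short. On the bond from the methylene carbon to N5: the forecast of 2.05 Å for C8-N5 came out 0.26 Å too long. On the look of the saddle point: the blind forecast that the transition state would be central holds: this is a central transition state.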